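What could the forecaster see, and what was hidden from it? It had the structures and the list of bonds that change, and it had no number. The reactant `CC[C@@H:2](C)[C:3](=O)[CH:9]=[N+:6]=[N-:4]` carries a diazo group on C9, and C9 is joined to the carbonyl carbon C3, which also bears the secondary carbon C2. The products are the ketene `CC[C@@H:2](C)[CH:9]=[C:3]=O` and dinitrogen `[N:6]#[N:4]`. Two bonds break, C9-N6 and C2-C3, and one forms, C2-C9, so the alkyl group ends up on C9. C3-C9 rises to a double bond, and N6-N4 to a triple bond. What the drawing hides is everything that has a size: how high the saddle point lies, how long these bonds are there, and how far each has travelled.

The forecaster pictured dinitrogen departing from C9 with C2 sliding across from C3 in one motion. The forecaster reasoned that a secondary carbon should carry partial positive character well. It argued that the bridged arrangement should therefore be reasonably comfortable. It argued that losing dinitrogen should still cost real energy, since the conjugation of the diazo carbon with the carbonyl should be strong in the reactant. The forecaster judged the barrier by weighing these two against each other. For the saddle point the forecaster pictured the carbon-nitrogen bond already stretched and dinitrogen still attached. C2 should sit bridged between C3 and C9, with the old bond lengthened and the new one still long. The forecaster expected C2 to stay closer to C3 than to C9. It reasoned that nitrogen loss would lead the migration. The forecaster concluded that the transition state would be central.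

A sceptic wants the energies settled before anything else, and that needs a convention. Barriers are counted from the reactant at its lowest located minimum; unless something else is named they are given in electronic energy, in the gas phase, at ωB97M-V/def2-TZVP//B3LYP-D3(BJ)/def2-SVP. What is the balance of the whole step? The calculation assigns it a reaction energy of -32.5 kcal/mol in electronic energy between the separate, relaxed molecules of the two sides at ωB97M-V/def2-TZVP//B3LYP-D3(BJ)/def2-SVP in the gas phase. How high is the climb, and does the answer depend on the functional chosen? The barrier in electronic energy above the reactant at its lowest located minimum in the gas phase, always with the saddle point and the minima on both sides as optimised at B3LYP-D3(BJ)/def2-SVP, comes to 42.1 kcal/mol at B3LYP-D3(BJ)/def2-SVP, 36.6 kcal/mol at M06-2X/6-311+G(d,p), 41.8 kcal/mol at PBE0-D3(BJ)/def2-TZVP, 44.0 kcal/mol at ωB97X-D/def2-SVP and 33.8 kcal/mol at ωB97M-V/def2-TZVP. The blind forecast of 29.0 kcal/mol for the barrier in electronic energy above the reactant at its lowest located minimum at ωB97M-V/def2-TZVP//B3LYP-D3(BJ)/def2-SVP in the gas phase came out 4.8 kcal/mol too low.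

Does a surrounding medium move that height? Going from the gas phase to the SMD (solvation model based on density) continuum model of acetonitrile at B3LYP-D3(BJ)/def2-SVP, in electronic energy, moves the barrier, counted from the reactant at its lowest located minimum, by 0.1 kcal/mol, which counts as about the same. In a second case, going from the gas phase to the SMD (solvation model based on density) continuum model of toluene at B3LYP-D3(BJ)/def2-SVP, in electronic energy, moves the barrier, counted from the reactant at its lowest located minimum, by 0.6 kcal/mol, which counts as about the same.

Is the structure at the top a genuine saddle point? The optimised geometry has a single imaginary frequency of 317i cm-1. Where do the atoms stand there? Start with the bond that forms: the path ends with a C2-C9 distance of 1.52 Å at the product end of the path, and the saddle point has a C2-C9 distance of 2.24 Å at the transition state. The forecast of 2.10 Å for C2-C9 came out 0.14 Å too short, which counts as a hit. The old bond begins with a C2-C3 distance of 1.53 Å at the reactant end of the path and then shows a C2-C3 distance of 1.61 Å at the transition state. The forecast of 1.80 Å for C2-C3 came out 0.19 Å too long. The carbon-nitrogen bond shows a C9-N6 distance of 1.31 Å at the reactant end of the path and then a C9-N6 distance of 2.09 Å at the transition state.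

Distances leave one question open: how much bonding remains in each of these contacts? For that a measure has to be fixed. By bond order is meant the Wiberg bond order in the IAO basis, by charge the IAO charge, at B3LYP-D3(BJ)/def2-SVP. The saddle point carries C2-C9 with a bond order of 0.17 at the transition state, C2-C3 with a bond order of 0.77 and C9-N6 with a bond order of 0.27. Beside them stand C3-C9 with a bond order of 1.41 and N6-N4 with a bond order of 2.90. What happens to the charge on the nitrogen that is attached to C9? The calculation has N6 with a charge of 0.26 e at the reactant end of the path and N6 with a charge of 0.03 e at the transition state.

What does the motion through the saddle point consist of? C9-N6 makes up 79% of the stretching of the three forming and breaking bonds in the imaginary mode, C2-C9 makes up 18% of the stretching of the three forming and breaking bonds in the imaginary mode and C2-C3 makes up 3% of the stretching of the three forming and breaking bonds in the imaginary mode. One more thing has to be known, the distance each bond has covered. C9-N6 has covered 80% of the way to its product bond order at the transition state. For the two carbon-carbon bonds, C2-C9 has covered 17% of the way to its product bond order, and C2-C3 has covered 19% of the way to its product bond order. Along the path C2-C9 lags behind C9-N6, and along the path C2-C3 lags behind C9-N6. On average the three forming and breaking bonds stand at 39% of their change in bond order at the transition state. On the look of the saddle point as a whole, the blind forecast that the transition state would be central does not hold: this is an early transition state.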